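The bonds to settle in `C[c:2]1[n:6][n:3][n:8](-c2ccco2)[n:7]1>>C[C:2]#[N+:7][N-:8]c1ccco1.[N:6]#[N:3]` are these: C2-N6 and N8-N3 have to be broken, while C2-N7 and N3-N6 stay in place and end up drawn as triple bonds. Between atoms that start apart, nothing new has to be made. The starting material, `Cc1nnn(-c2ccco2)n1`, is a tetrazole with a furan ring on one of its nitrogens and a methyl group on its one ring carbon. The products are `CC#[N+][N-]c1ccco1` and `N#N`. As drawn, from left to right, this step is a loss of dinitrogen from a 2,5-disubstituted tetrazole to a nitrile imine.

The tetrazole is a five-membered ring of four nitrogens and one carbon. Read the ring round from that carbon: C2 is bonded to N6, N6 to N3, N3 to N8, N8 to N7, and N7 back to C2. C2 carries the methyl group. N8 carries the furan ring, joined through the furan carbon next to the furan oxygen. N3, N6 and N7 carry no substituent. The furan is itself a five-membered ring, with one oxygen, and it is drawn the same on both sides of the arrow.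

N6 and N3 are neighbours in the ring, and they leave as a pair. Cutting C2-N6 on one side and N8-N3 on the other takes them out of the ring as dinitrogen, with N3-N6 as its triple bond. Each of the two bonds that break joins one of these two nitrogens to the rest of the ring. What remains is an open chain of C2, N7 and N8, with the methyl group on C2 at one end and the furan ring on N8 at the other. C2-N7 is the triple bond of that chain. In the product as drawn, N7 carries the formal positive charge and N8 the formal negative charge. So the two breaking bonds have different far ends: C2, the carbon with the methyl group, is one end of C2-N6, and N8, the nitrogen with the furan ring, is one end of N8-N3.

At B3LYP-D3(BJ)/def2-SVP in the gas phase: electronic energies, counted from the minimum at the reactant end of the path; a bond's progress is the share made of its change in Wiberg bond order between the path's two ends. The step has a barrier of 33.3 kcal/mol and a reaction energy of +12.4 kcal/mol. The saddle point in numbers: C2-N6 1.77 Å (bond order 0.55) and N8-N3 2.19 Å (bond order 0.30). On the mean the two breaking bonds have come 67% of their way at the saddle point; the 74 steps of its class computed alike show a median of 68%, eight of ten between 67% and 71%: this step lies at the lower edge of that span, within a point of its end. These steps split at their median reaction energy, +20.4 kcal/mol: the less uphill half has its saddle points at a median of 68%, the other half at 69%: within a point of each other: in this class the two halves do not part; this step is of the less uphill half. Beside two other classes computed alike, from the most downhill on, each with its median reaction energy and the median of how far the bonds have come at its saddle points: 410 steps of the kind a 1,3-dipolar cycloaddition of a nitrile sulfide to an alkene: -33.6 kcal/mol, 27%; 32 steps of the kind a cycloreversion of a primary ozonide to a carbonyl oxide and a carbonyl compound: -10.1 kcal/mol, 54%; this step's own class, 74 steps: +20.4 kcal/mol, 68%. Within 3 points of the median of this step's class: there lie eight of ten or more of its steps, and so much a next step of the class has to allow for. At the more reliable ωB97M-V/def2-TZVP the median reaction energy for the 1,3-dipolar cycloaddition of a nitrile sulfide to an alkene would be about -44 kcal/mol in place of -33.6 kcal/mol.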